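A: The structures as drawn: `C[C@@]1([CH:1]=[O:6])CCC([C@H]2[C@@H](/C(=C\C=C\C(C)(O)C)COC2=O)CC1)=C.N1(C)[C:4]SC(=C1C)C.CO>>[C@@]1(CCC(=C)[C@@H]2C(OC/C([C@H]2CC1)=C/C=C/C(O)(C)C)=O)([C@@H:1]([O-:6])[c:4]1[n+](C)c(c(s1)C)C)C.CO`. C1 is the aldehyde carbon. It bears O6 and one hydrogen, and its third neighbour is a ring carbon.

B: What does that ring carbon carry?

A: A methyl group and two ring methylene groups, and it has no hydrogen of its own.

B: And the other partner?

A: The trimethylthiazolylidene is a five-membered ring. C4 sits between the ring sulfur and a ring nitrogen that bears a methyl group. The two remaining ring carbons each bear a methyl group too. The methanol stands on both sides of the arrow, unchanged as drawn.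

B: Which bonds change?

A: C1-C4 forms, and C1-O6 falls to a single bond. In the product, O6 carries a formal negative charge and the ring nitrogen a formal positive one.

B: So what is this step called?

A: As drawn, the step is an addition of an N-heterocyclic carbene to an aldehyde, with methanol beside the oxygen.

B: How close are C1 and C4 at the saddle point?

A: The computed structure has C1-C4 measuring 2.11 Å in the transition state. For comparison, the calculation finds a C1-C4 separation of 1.54 Å in the path's last minimum.

B: How far have the two bonds changed at that point?

A: Wiberg bond orders were taken from GFN2-xTB. The computed values are C1-C4 with a bond order of 0.35 at the saddle point and C1-O6 with a bond order of 1.60.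

B: How high is the climb?

A: Values are gas-phase electronic energy, measured from the reactant-side minimum; at the reactant end the molecules lie together as a single complex. Both energies and geometries were taken from a neural network potential, OrbMol v2. The potential imitates ωB97M-V with def2-TZVPD. The electronic energies were corrected by a small network taught on similar steps at the potential's target DFT level. The calculation finds a barrier that comes to 7.3 kcal/mol. The barrier is counted from one arrangement and conformer of the partners, and a lower one is not ruled out.

B: And the energy of the step overall?

A: The step comes out with a reaction energy of -12.8 kcal/mol from the first minimum to the last, with the products still together as one complex. A hydrogen bond that is not drawn joins a hydroxyl hydrogen of the methanol to O6 at all three points. Not drawn is a hydrogen bond at the end, from a hydroxyl hydrogen to O6.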